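`CC(C)O[C@@H:4]1[CH2:9][C:5](=O)[CH2:2]1`

What has to happen to C9-C4 and C2-C5 when `CC(C)O[C@@H:4]1[CH2:9][C:5](=O)[CH2:2]1>>CC(C)O[CH:4]=[CH2:2].O=[C:5]=[CH2:9]` runs from left to right?

As drawn, from left to right, this step is a [2+2] cycloreversion of a cyclobutanone to a ketene and an alkene.

Two bonds have to break, C9-C4 and C2-C5, and they are opposite edges of one ring: the two share no atom. Look at the left-hand side to see where they lie. The reactant has a ring of four carbon atoms, and walking round it you pass C4, C9, C5 and C2 and arrive back at C4. C5 is the ketone carbon; it bears a doubly bonded oxygen, and its two ring neighbours are C9 and C2. C9 and C2 are both methylene groups, each with two hydrogens, and each of them stands between C4 and C5. C4 is the one ring atom with a substituent: it carries one hydrogen and the oxygen of an isopropoxy group.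

Now take the ring apart edge by edge. C9 gives up C4 and keeps C5. C2 gives up C5 and keeps C4. Each of the four ring atoms therefore parts from one neighbour and stays with the other. Two edges of the ring remain, C9-C5 and C4-C2, and they have no atom in common, which leaves two separate molecules. No connection appears between atoms that were apart in the ring, and no hydrogen changes its place. C9-C5 rises to a double bond, and C4-C2 rises to a double bond.

What is new on the right-hand side is these two double bonds. In the ketene, C5 bears its oxygen and a double bond to the methylene C9. In the alkene, C4 bears its hydrogen and the isopropoxy group and has a double bond to the methylene C2.

Both barriers count from the reactant at its lowest located minimum, at B3LYP-D3(BJ)/def2-SVP, with geometries and harmonic frequencies of that level, as an ideal gas at 298.15 K and 1 atm; in this class one molecule passes through the saddle point. Added here are the changes in zero-point energy and thermal enthalpy and the entropy term, which is minus the temperature times the change in entropy. The barrier goes from 37.8 kcal/mol in electronic energy to 36.1 kcal/mol in free energy: by -1.7 kcal/mol. By itself the entropy term is -0.1 kcal/mol: on one molecule's way to the saddle point, translation and nearly all rotation stay as they were. In the 44 reactions counted for this class the median correction is -1.9 kcal/mol, four in five from -2.7 kcal/mol to -1.4 kcal/mol; here it lies inside that range. Among these reactions a correction of -1.9 kcal/mol brought the electronic barrier to the one in free energy, within a margin of 0.8 kcal/mol, in at least four cases in five. For this reaction the median correction gives 35.9 kcal/mol, the computed barrier 36.1 kcal/mol: a gap of 0.2 kcal/mol, inside the margin.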